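I begin with the drawing: `[CH:3]#[N+:9][CH2-:4].C/[CH:2]=[N:7]/C>>C[C@H:2]1[CH:3]=[N:9][CH2:4][N:7]1C`. C3 carries one hydrogen and sits at the end of a triple bond to N9. C4 is a methylene end with the formal negative charge, and N9 bears the formal positive one. Partner A is `[CH:3]#[N+:9][CH2-:4]`, which bears C3, C4 and N9, and partner B is `C/[CH:2]=[N:7]/C`, which bears C2 and N7. C3 and C4 lie on either side of N9. On the other molecule, C2 carries a methyl group and one hydrogen, and N7 carries a methyl group. C2 and N7 are neighbours, joined by a double bond.

The step drawn here, read from left to right, is a 1,3-dipolar cycloaddition of a nitrile ylide to an imine.

Now I list the bonds. C3-C2 forms. C4-N7 forms. C2-N7 drops to a single bond, and C3-N9 drops to a double bond. The product ring has five atoms, three from partner A and two from partner B.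

That leaves my questions. Do the two new bonds form in one stage, or does one run ahead? How long are they at the saddle point? Which partner gives electrons? What does the bending of each partner cost? How high is the barrier?

I take the geometry next. The calculation has lengths of 2.35 Å for C3-C2 and 2.25 Å for C4-N7 at the transition state. For scale, I place beside them a C3-C2 distance of 1.51 Å at the product end of the path and a C4-N7 distance of 1.46 Å.

I need a measure of progress. Here the bond orders are of Wiberg's kind, in the IAO basis and the charges are IAO charges, at B3LYP-D3(BJ)/def2-SVP. How far has each new bond come? C3-C2 has covered 28% of the way to its product bond order at the transition state, and C4-N7 has covered 26% of the way to its product bond order. C3-C2 and C4-N7 are about equally far along at the transition state. Along the path C4-N7 and C3-C2 change together, and the path runs in one stage. Where does the saddle point lie between the two ends? The transition state is early.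

I count the electrons per partner and leave single atoms aside. Partner A has given up 0.08 e of charge at the transition state, and partner B has taken up 0.08 e of charge at the transition state.

The energies come next. Unless something else is named, an energy here is a free energy (low modes after Grimme, 1 M) at M06-2X/def2-TZVP on geometries from B3LYP-D3(BJ)/def2-SVP in the gas phase, and a barrier is counted from the separated molecules. I start with the bending of the two partners. The electronic distortion energy of partner B at B3LYP-D3(BJ)/def2-SVP in the gas phase, 5.9 kcal/mol, is smaller than that of partner A, 14.0 kcal/mol. Against that cost stands an electronic interaction energy of -14.1 kcal/mol between the two distorted partners at the transition state at B3LYP-D3(BJ)/def2-SVP in the gas phase.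

Now the height of the step. The calculation gives a barrier of 20.0 kcal/mol in free energy (low modes after Grimme, 1 M) above the separated molecules at M06-2X/def2-TZVP//B3LYP-D3(BJ)/def2-SVP in the gas phase.

Where does the step end? It ends at a reaction energy of -45.3 kcal/mol in free energy (low modes after Grimme, 1 M) between the separate, relaxed molecules of the two sides at M06-2X/def2-TZVP//B3LYP-D3(BJ)/def2-SVP in the gas phase.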